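`C[C:7](=[CH2:6])/[CH:5]=[CH:2]/C.O=[N+]([O-])[CH:8]=[CH2:4]`

Two bonds have to be made, C6-C8 and C2-C4, and none has to be broken outright. Reading the drawn structures, C6-C7, C5-C2 and C8-C4 each drop to a single bond, while C7-C5 rises to a double bond. The whole reaction is `C[C:7](=[CH2:6])/[CH:5]=[CH:2]/C.O=[N+]([O-])[CH:8]=[CH2:4]>>C[C:7]1=[CH:5][C@H:2](C)[CH2:4][C@@H:8]([N+](=O)[O-])[CH2:6]1`. To fix the names, partner A is `[CH2:6]=[C:7](C)/[CH:5]=[CH:2]/C`, which bears C2, C5, C6 and C7, and partner B is `[CH2:4]=[CH:8][N+](=O)[O-]`, which bears C4 and C8.

What sits on the reacting atoms? C7 carries a methyl group and C6 is a methylene end. C2 carries a methyl group as well. On the other molecule the nitro group stands on C8, and C4 is a methylene end. The product is a ring of six carbon atoms.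

Do the two new bonds stand at the same distance at the saddle point? The reacting atoms form a ring of six there, in the exo shape, and in the optimised structure C6-C8 at the transition state, 2.37 Å, is longer than C2-C4, 2.13 Å.

A distance alone does not tell how much bonding there is. What is counted has to be said beforehand: the bond orders are of Wiberg's kind, in the IAO basis and the charges are IAO charges, at B3LYP-D3(BJ)/def2-SVP. On that count the bond order of C2-C4 at the transition state, 0.41, is larger than that of C6-C8, 0.28. And what of the pair as a whole? Here the two forming bonds have made 34% of their change in bond order on average at the transition state, and the saddle point is early.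

Is there a stop along the way? According to the computed path, along the path the bonds change in one stage.

Which molecule gives electrons to which? The frontier orbitals speak to that: the gap from the HOMO of partner A to the LUMO of partner B at B3LYP-D3(BJ)/def2-SVP, 3.4 eV, is smaller than the gap from the HOMO of partner B to the LUMO of partner A at B3LYP-D3(BJ)/def2-SVP, 7.6 eV.

Now the energies, and a convention is needed for them: the level is ωB97M-V/def2-TZVP//B3LYP-D3(BJ)/def2-SVP in the gas phase and the energies are given in electronic energy with zero-point energy, unless something else is named; a barrier is counted from the separated molecules. What does it cost to bring each molecule into the shape it has at the saddle point, and what comes back? In the calculation the 18.6 kcal/mol of electronic energy to distort partner A, the 10.1 kcal/mol of electronic energy to distort partner B and the electronic interaction energy of -19.5 kcal/mol between them add up to the barrier of 9.2 kcal/mol in electronic energy above the separated molecules at B3LYP-D3(BJ)/def2-SVP in the gas phase.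

How much does the height depend on the method chosen? Across the methods tried, the barrier in electronic energy with zero-point energy above the separated molecules in the gas phase, always with the saddle point and the minima on both sides as optimised at B3LYP-D3(BJ)/def2-SVP, comes to 10.9 kcal/mol at B3LYP-D3(BJ)/def2-SVP, 9.0 kcal/mol at PBE0-D3(BJ)/def2-SVP, 15.1 kcal/mol at ωB97X-D/def2-SVP, 18.8 kcal/mol at ωB97X-D/def2-TZVP and 18.0 kcal/mol at ωB97M-V/def2-TZVP.

Where does the step end? The product side lies at a reaction energy of -44.8 kcal/mol in electronic energy with zero-point energy between the separate, relaxed molecules of the two sides at ωB97M-V/def2-TZVP//B3LYP-D3(BJ)/def2-SVP in the gas phase.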